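We have bonds to make and bonds to break, and this line on the board names them: `CO[B:9](OC)[CH2:5][C:7]#[C:6]C(F)(F)F.FC(F)(F)[CH:4]=[O:1]>>CO[B:9](OC)[O:1][C@@H:4](C(F)(F)F)[C:6](C(F)(F)F)=[C:7]=[CH2:5]`. C6-C4 forms, joining the triple-bond carbon that carries a trifluoromethyl group to the carbonyl carbon. B9-O1 forms, placing the carbonyl oxygen on boron. C5-B9 breaks, taking the methylene carbon off boron. We also see that C7-C5 rises to a double bond and O1-C4 drops to a single bond. C6-C7 is drawn triple on the left and double on the right.

As drawn, from left to right, this step is a propargylboration of an aldehyde, in which the far end of the triple bond takes the carbonyl carbon over a ring of six.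

We work with one set of geometries: the saddle point and the minima on both sides are optimised at B3LYP-D3(BJ)/def2-SVP, and each other level we take up is a single point on those geometries. Walking round the ring of the reacting atoms at the saddle point, we pass B9, O1, C4, C6, C7 and C5.

Now our questions. How high is the saddle point above the two separated molecules? What is the reaction energy of the whole step? And how far do these two numbers differ from level to level?

Unless something else is named, an energy here is an electronic energy at B3LYP-D3(BJ)/def2-SVP in the gas phase and a barrier is counted from the separated molecules. For the climb itself, the calculation gives a barrier of 2.6 kcal/mol at B3LYP-D3(BJ)/def2-SVP in the gas phase, in electronic energy, above the separated molecules. The step as a whole comes with a -58.1 kcal/mol reaction energy at B3LYP-D3(BJ)/def2-SVP in the gas phase, in electronic energy, between the separate, relaxed molecules of the two sides.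

What does the dispersion term contribute to the climb? At B3LYP-D3(BJ)/def2-SVP, in electronic energy, the D3(BJ) dispersion term lowers the barrier, counted from the separated molecules, by 8.1 kcal/mol. With that term removed, we have a barrier of 10.7 kcal/mol at B3LYP/def2-SVP//B3LYP-D3(BJ)/def2-SVP in the gas phase, in electronic energy, above the separated molecules. For the whole step, we now write a -52.3 kcal/mol reaction energy at B3LYP/def2-SVP//B3LYP-D3(BJ)/def2-SVP in the gas phase, in electronic energy, between the separate, relaxed molecules of the two sides.

Next on the board, the saddle point stands at a barrier of 6.1 kcal/mol at PBE0-D3(BJ)/def2-TZVP//B3LYP-D3(BJ)/def2-SVP in the gas phase, in electronic energy, above the separated molecules. Beside it we write a -53.6 kcal/mol reaction energy at PBE0-D3(BJ)/def2-TZVP//B3LYP-D3(BJ)/def2-SVP in the gas phase, in electronic energy, between the separate, relaxed molecules of the two sides. We note the shift as well: going from B3LYP-D3(BJ)/def2-SVP to PBE0-D3(BJ)/def2-TZVP//B3LYP-D3(BJ)/def2-SVP, in electronic energy in the gas phase, raises the barrier, counted from the separated molecules, by 3.5 kcal/mol.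

For the saddle point we now find a barrier of 8.3 kcal/mol at ωB97M-V/def2-TZVP//B3LYP-D3(BJ)/def2-SVP in the gas phase, in electronic energy, above the separated molecules. The whole step carries a -53.9 kcal/mol reaction energy at ωB97M-V/def2-TZVP//B3LYP-D3(BJ)/def2-SVP in the gas phase, in electronic energy, between the separate, relaxed molecules of the two sides. Once more we note the shift: going from B3LYP-D3(BJ)/def2-SVP to ωB97M-V/def2-TZVP//B3LYP-D3(BJ)/def2-SVP, in electronic energy in the gas phase, raises the barrier, counted from the separated molecules, by 5.7 kcal/mol.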